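Read the groups off the drawing: `C[C:8]#[N+:5][CH2-:3].C[C:9]#[C:1]c1cccc([N+](=O)[O-])c1>>C[C:8]1=[N:5][CH2:3][C:1](c2cccc([N+](=O)[O-])c2)=[C:9]1C`. The partner `[CH2-:3][N+:5]#[C:8]C` has a methyl group on C8 and a bare methylene end at C3, with N5 between them. The alkyne `C[C:9]#[C:1]c1cccc([N+](=O)[O-])c1` has a methyl group on C9 and a nitro-bearing aryl ring on C1. Two bonds form, C8-C9 and C3-C1. The product `C[C:8]1=[N:5][CH2:3][C:1](c2cccc([N+](=O)[O-])c2)=[C:9]1C` is a five-membered ring. The hydrogen member uses `[CH:8]#[N+:5][CH2-:3]` with the same alkyne, and it has a hydrogen on C8 where the methyl member has its methyl group. The changed group sits directly on C8, an atom that gains a bond. C9, the other end of that new bond, carries a methyl group in both members.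

The forecaster reasoned that a methyl group on C8 would act as a weak donor and help the reaction slightly. It thought that the same group would also stabilize the starting partner and make the transition state dearer to reach. The forecaster pictured the methyl on C8 running into the methyl on C9 at a real energy penalty. The forecaster concluded that these penalties would outweigh the electronic gain. It judged that the hydrogen member would have the lower barrier, and it guessed the size of the gap.

Energies are given in electronic energy at ωB97M-V/def2-TZVP//B3LYP-D3(BJ)/def2-SVP in the gas phase, unless something else is named, and a barrier is counted from the separated molecules. The blind forecast that the hydrogen member would have the lower barrier does not hold: the barrier in electronic energy above the separated molecules at ωB97M-V/def2-TZVP//B3LYP-D3(BJ)/def2-SVP in the gas phase for the hydrogen member, 9.7 kcal/mol, is higher than that for the methyl member, 8.5 kcal/mol. For the width of the gap, the blind forecast of 1.5 kcal/mol for the gap by which the hydrogen member would lie below the other, both barriers taken in electronic energy above the separated molecules at ωB97M-V/def2-TZVP//B3LYP-D3(BJ)/def2-SVP in the gas phase, came out 2.7 kcal/mol too large. With methyl in place of hydrogen on C8, the barrier in electronic energy above the separated molecules at ωB97M-V/def2-TZVP//B3LYP-D3(BJ)/def2-SVP in the gas phase of the methyl member lies 1.2 kcal/mol below that of the hydrogen member.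

Now to the two transition states, with the new bonds as the place to begin. Bond orders are Wiberg bond orders in the IAO basis and charges are IAO charges, at B3LYP-D3(BJ)/def2-SVP. For the two new bonds and the alkyne carbons, the two members are about the same in the share of its change in bond order that C8-C9 has made, the share of its change in bond order that C3-C1 has made, the charge on C9 and the charge on C1, all at the transition state. The transition state is early in both members.

The contrast lies on the atom that carries the changed group, C8, where the charge on C8 at the transition state of the hydrogen member, -0.11 e, is more negative than that at the transition state of the methyl member, 0.06 e. At the methylene end of the same partner, C3 has a charge of -0.21 e on C3 at the transition state of the hydrogen member, beside a charge of -0.23 e on C3 at the transition state of the methyl member.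

The step ends at the ring, and there the reaction energy in electronic energy between the separate, relaxed molecules of the two sides at ωB97M-V/def2-TZVP//B3LYP-D3(BJ)/def2-SVP in the gas phase for the methyl member, -95.3 kcal/mol, is lower than that for the hydrogen member, -93.0 kcal/mol. Last comes a second pair of barriers: the barrier in electronic energy above the separated molecules at B3LYP-D3(BJ)/def2-SVP in the gas phase for the methyl member, 5.0 kcal/mol, is lower than that for the hydrogen member, 6.9 kcal/mol.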